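In `COC(=O)c1ccc([C:2](=[O:4])/[CH:5]=[CH:7]\[O:1][C:8](C)=O)cc1>>COC(=O)c1ccc(/[C:2]([O:4][C:8](C)=O)=[CH:5]/[CH:7]=[O:1])cc1`, two bonds are at stake: O4-C8 forms and O1-C8 breaks. What is C8? It is the carbonyl carbon of the acetyl group, and you find it on O1 on the left and on O4 on the right. Now trace the chain between the two oxygens: O4, C2, C5, C7, O1. On the left, the double bonds are O4-C2 and C5-C7; on the right, they are C2-C5 and C7-O1. So C2-C5 rises to a double bond, C7-O1 rises to a double bond, O4-C2 drops to a single bond and C5-C7 drops to a single bond. The aryl ring with its methyl ester stays on C2 on both sides.

The step drawn here, read from left to right, is a 1,5-shift of an acyl group between the two oxygens of an enol ester of a 1,3-dicarbonyl compound.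

Where was the saddle point found? The saddle point and the minima on both sides were optimised at B3LYP-D3(BJ)/def2-SVP, and each other level you meet here is a single point on those geometries. Two questions are open. How far does the barrier differ from level to level? And how high is it at each one?

Before any energy, the convention: energies are given in electronic energy at B3LYP-D3(BJ)/def2-SVP in the gas phase, unless something else is named, and a barrier is counted from the reactant at its lowest located minimum.

Take the shifts in turn, beginning with B3LYP-D3(BJ)/def2-TZVP. In electronic energy in the gas phase, the change from B3LYP-D3(BJ)/def2-SVP to B3LYP-D3(BJ)/def2-TZVP//B3LYP-D3(BJ)/def2-SVP moves the barrier, counted from the reactant at its lowest located minimum, by 0.9 kcal/mol, which counts as about the same. Next, change the name of the functional and keep the basis set, which brings you to ωB97X-D/def2-SVP. In electronic energy in the gas phase, the change from B3LYP-D3(BJ)/def2-SVP to ωB97X-D/def2-SVP//B3LYP-D3(BJ)/def2-SVP raises the barrier, counted from the reactant at its lowest located minimum, by 3.7 kcal/mol. What if you change both, and arrive at ωB97X-D/def2-TZVP? In electronic energy in the gas phase, the change from B3LYP-D3(BJ)/def2-SVP to ωB97X-D/def2-TZVP//B3LYP-D3(BJ)/def2-SVP raises the barrier, counted from the reactant at its lowest located minimum, by 4.7 kcal/mol.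

Now the barriers themselves, in the same order. The optimised saddle point carries a 13.3 kcal/mol barrier in electronic energy above the reactant at its lowest located minimum at B3LYP-D3(BJ)/def2-SVP in the gas phase. The first single point gives a 14.3 kcal/mol barrier in electronic energy above the reactant at its lowest located minimum at B3LYP-D3(BJ)/def2-TZVP//B3LYP-D3(BJ)/def2-SVP in the gas phase. The second comes to a 17.0 kcal/mol barrier in electronic energy above the reactant at its lowest located minimum at ωB97X-D/def2-SVP//B3LYP-D3(BJ)/def2-SVP in the gas phase. The third gives an 18.1 kcal/mol barrier in electronic energy above the reactant at its lowest located minimum at ωB97X-D/def2-TZVP//B3LYP-D3(BJ)/def2-SVP in the gas phase.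

What about the two ends of the step, `COC(=O)c1ccc(C(=O)/C=C\OC(C)=O)cc1` and `COC(=O)c1ccc(/C(=C/C=O)OC(C)=O)cc1`? The calculation starts with a 1.1 kcal/mol reaction energy in electronic energy between the separate, relaxed molecules of the two sides at B3LYP-D3(BJ)/def2-SVP in the gas phase. The first single point gives a 2.2 kcal/mol reaction energy in electronic energy between the separate, relaxed molecules of the two sides at B3LYP-D3(BJ)/def2-TZVP//B3LYP-D3(BJ)/def2-SVP in the gas phase. Next comes a 2.4 kcal/mol reaction energy in electronic energy between the separate, relaxed molecules of the two sides at ωB97X-D/def2-SVP//B3LYP-D3(BJ)/def2-SVP in the gas phase. The series ends with a 3.6 kcal/mol reaction energy in electronic energy between the separate, relaxed molecules of the two sides at ωB97X-D/def2-TZVP//B3LYP-D3(BJ)/def2-SVP in the gas phase.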